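The ring of `CN1[CH2:7][CH:4]=[C:8](c2ncco2)[CH2:9]1` has five members. The carbons C7 and C9 both stand next to the nitrogen that bears the methyl group. C7 carries H7 and C9 carries H9. C9 is joined to C8, which bears the oxazolyl group, and C8 is double-bonded to C4, which is joined to C7. The reaction as drawn is `CN1[CH2:7][CH:4]=[C:8](c2ncco2)[CH2:9]1>>Cn1[cH:7][cH:4][c:8](-c2ncco2)[cH:9]1.[H][H]`. The step drawn here, read from left to right, is a loss of dihydrogen from a five-membered ring (a 1,4-elimination across the ring). Read from the drawn structures, H7-C7 and C9-H9 break and the new H7-H9 bond forms. C7-C4 and C8-C9 rise to double bonds, and C4-C8 drops to a single bond in the pyrrole ring of `Cn1ccc(-c2ncco2)c1`.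

The forecaster reasoned that H7 and H9 would leave in one concerted cyclic shift of electrons. It reasoned that the barrier would stem from strong carbon-hydrogen bonds, and it expected the stabilization of the forming ring to arrive only late along the path. The forecaster judged that the ring nitrogen and the oxazolyl group would only modulate this barrier. The forecaster reasoned that losing two carbon-hydrogen bonds to make one bond between the hydrogens and a carbon-carbon pi bond would be costly. It expected the pyrrole ring to repay that cost only in part, so it judged the step to be uphill in electronic energy.

For the energies that follow, the level is ωB97M-V/def2-TZVP//B3LYP-D3(BJ)/def2-SVP in the gas phase and the energies are given in electronic energy, unless something else is named; a barrier is counted from the reactant at its lowest located minimum. The calculation finds a barrier of 48.0 kcal/mol in electronic energy above the reactant at its lowest located minimum at ωB97M-V/def2-TZVP//B3LYP-D3(BJ)/def2-SVP in the gas phase. On the height of the climb, the blind forecast of 45.0 kcal/mol for the barrier in electronic energy above the reactant at its lowest located minimum at ωB97M-V/def2-TZVP//B3LYP-D3(BJ)/def2-SVP in the gas phase lies 3.0 kcal/mol under the calculated value.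

Zero-point energy is the vibrational energy that a molecule retains even in its lowest vibrational level. With this term included, the saddle point stands at a barrier of 43.4 kcal/mol in electronic energy with zero-point energy above the reactant at its lowest located minimum at ωB97M-V/def2-TZVP//B3LYP-D3(BJ)/def2-SVP in the gas phase. The next kind of energy is enthalpy, with a barrier of 43.0 kcal/mol in enthalpy above the reactant at its lowest located minimum at ωB97M-V/def2-TZVP//B3LYP-D3(BJ)/def2-SVP in the gas phase. Going from electronic energy to free energy (harmonic, 1 atm) at B3LYP-D3(BJ)/def2-SVP in the gas phase lowers the barrier, counted from the reactant at its lowest located minimum, by 4.1 kcal/mol. The free-energy value itself is a barrier of 43.9 kcal/mol in free energy (harmonic, 1 atm) above the reactant at its lowest located minimum at ωB97M-V/def2-TZVP//B3LYP-D3(BJ)/def2-SVP in the gas phase. Treating the low modes after Grimme yields a barrier of 43.9 kcal/mol in free energy (low modes after Grimme, 1 atm) above the reactant at its lowest located minimum at ωB97M-V/def2-TZVP//B3LYP-D3(BJ)/def2-SVP in the gas phase. Changing the standard state of the harmonic treatment brings a barrier of 43.9 kcal/mol in free energy (harmonic, 1 M) above the reactant at its lowest located minimum at ωB97M-V/def2-TZVP//B3LYP-D3(BJ)/def2-SVP in the gas phase. With both changes, the entry is a barrier of 43.9 kcal/mol in free energy (low modes after Grimme, 1 M) above the reactant at its lowest located minimum at ωB97M-V/def2-TZVP//B3LYP-D3(BJ)/def2-SVP in the gas phase.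

Turning to the other starting point of the count, the climb comes out as a barrier of 48.0 kcal/mol in electronic energy above the minimum at the reactant end of the path at ωB97M-V/def2-TZVP//B3LYP-D3(BJ)/def2-SVP in the gas phase. For the overall step, the computed result is a reaction energy of 5.5 kcal/mol in electronic energy between the separate, relaxed molecules of the two sides at ωB97M-V/def2-TZVP//B3LYP-D3(BJ)/def2-SVP in the gas phase. The blind forecast of 5.0 kcal/mol for the reaction energy in electronic energy between the separate, relaxed molecules of the two sides at ωB97M-V/def2-TZVP//B3LYP-D3(BJ)/def2-SVP in the gas phase lies 0.5 kcal/mol under the calculated value and counts as a hit.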